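Which bonds have to be made and broken in `C/[N:9]=[C:6](\N)[C:1](N)=[C:5](C)C>>C[N:9]1[C:5](C)(C)[C:1](N)=[C:6]1N`? One bond forms, C5-N9, and it closes a four-membered ring of N9, C5, C1 and C6. No bond breaks outright. C1-C5 drops to a single bond, C6-C1 rises to a double bond, and C6-N9 drops to a single bond.

What travels along unchanged? The methyl group stays on N9, the two methyl groups stay on C5, and the amino groups stay on C1 and C6. C5 starts as a doubly bonded carbon of the open chain and ends as a ring carbon with four single bonds. N9 starts doubly bonded to C6 and ends with three single bonds, to its methyl group, to C5 and to C6.

Where was this step located? The saddle point, at which the reacting atoms form a ring of four atoms, and the minima on both sides were optimised at B3LYP-D3(BJ)/def2-SVP in the gas phase. Two other levels, B3LYP/def2-SVP and ωB97M-V/def2-TZVP, are single points on those same geometries. That leaves three questions open. How far does each of the two other levels stand from the geometry's own level in the barrier? How high is the barrier at each level? And what is the reaction energy at each?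

Take the shifts in the barrier. What follows is electronic energy at B3LYP-D3(BJ)/def2-SVP in the gas phase wherever nothing else is named, with each barrier counted from the minimum at the reactant end of the path. Start with the single point that keeps the basis set of the geometry's own level. Going from B3LYP-D3(BJ)/def2-SVP to B3LYP/def2-SVP//B3LYP-D3(BJ)/def2-SVP, in electronic energy in the gas phase, moves the barrier, counted from the minimum at the reactant end of the path, by 0.4 kcal/mol, which counts as about the same. The other single point brings a new functional and a new basis set. Going from B3LYP-D3(BJ)/def2-SVP to ωB97M-V/def2-TZVP//B3LYP-D3(BJ)/def2-SVP, in electronic energy in the gas phase, moves the barrier, counted from the minimum at the reactant end of the path, by 0.5 kcal/mol, which counts as about the same.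

How high, then, is the barrier to closing C5-N9? With the saddle point and the minima on both sides kept as optimised at B3LYP-D3(BJ)/def2-SVP, the barrier in electronic energy above the minimum at the reactant end of the path in the gas phase comes to 44.9 kcal/mol at B3LYP-D3(BJ)/def2-SVP, 45.4 kcal/mol at B3LYP/def2-SVP and 45.4 kcal/mol at ωB97M-V/def2-TZVP.

Now the two ends of the path, the open chain and the four-membered ring. Between them the calculation finds a 21.6 kcal/mol reaction energy in electronic energy between the minima at the two ends of the path at B3LYP-D3(BJ)/def2-SVP in the gas phase. Next comes a 22.0 kcal/mol reaction energy in electronic energy between the minima at the two ends of the path at B3LYP/def2-SVP//B3LYP-D3(BJ)/def2-SVP in the gas phase. The third value is a 19.2 kcal/mol reaction energy in electronic energy between the minima at the two ends of the path at ωB97M-V/def2-TZVP//B3LYP-D3(BJ)/def2-SVP in the gas phase.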